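`C[C:6]#[N+:4][N-:3][C:1](c1ccc(Br)cc1)=[CH2:9]`

On the left, C6 carries a methyl group, C1 carries a bromophenyl ring with the bromine para to C1, and C9 is a bare methylene end with two hydrogens: `C[C:6]#[N+:4][N-:3][C:1](c1ccc(Br)cc1)=[CH2:9]>>C[C:6]1=[N:4][N:3]=[C:1](c2ccc(Br)cc2)[CH2:9]1`. The step drawn here, read from left to right, is a 1,5-electrocyclisation of an N-vinyl nitrile imine.

Reading along the left-hand molecule, I get a chain of five atoms in a row: C6, N4, N3, C1, C9. C6 is joined to N4 by a triple bond, N4 to N3 by a single bond, N3 to C1 by a single bond, and C1 to C9 by a double bond. N4 bears a formal positive charge and N3 a formal negative charge, and the molecule as a whole is neutral. Neither nitrogen carries a substituent: each has its two neighbours in the chain and nothing else. C6 and C9 are the two ends of that chain.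

The step joins those two ends. C6-C9 forms, a new carbon-carbon bond between the methyl-bearing carbon and the methylene carbon. In the same step, C6-N4 drops from a triple to a double bond, N3-C1 rises to a double bond, and C1-C9 drops to a single bond. The drawing gives N3-N4 as a single bond on both sides. The two structures are isomers: no hydrogen changes its place, and the methyl group and the bromophenyl ring remain on C6 and C1.

The product is a five-membered ring of C6, N4, N3, C1 and C9 with no formal charges, in which C9 is a ring methylene between C6 and C1, and each of those two carbons has a double bond to its nitrogen.

Both barriers count from the reactant at its lowest located minimum, at B3LYP-D3(BJ)/def2-SVP in the gas phase, with geometries and harmonic frequencies of that level; in this class one molecule passes through the saddle point. The energy that vibrations keep at absolute zero, the zero-point energy, differs between starting point and saddle point: that difference is added. This reaction's barrier: 17.1 kcal/mol in electronic energy, 16.3 kcal/mol with zero-point energy; the correction is -0.8 kcal/mol. Over 99 counted reactions of the class: a median of -0.7 kcal/mol, -0.8 kcal/mol to -0.5 kcal/mol for four in five. Taking 0.7 kcal/mol off the electronic barrier of each of these reactions gave the one with zero-point energy to within 0.2 kcal/mol in at least four cases in five: the margin to keep. 17.1 kcal/mol less 0.7 kcal/mol leaves 16.4 kcal/mol; computed: 16.3 kcal/mol; the gap, 0.1 kcal/mol, lies inside the margin.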